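Which bonds change in the reaction `COC(=O)[C:8](C#N)=[N+:3]=[N-:5].N#C[CH:1]=[CH2:7]>>COC(=O)[C@:8]1(C#N)[N:3]=[N:5][C@@H:1](C#N)[CH2:7]1`, and what does the calculation give for its barrier?

On the diazo carbon C8 of `COC(=O)[C:8](C#N)=[N+:3]=[N-:5]` sit two groups, a methyl ester group and a cyano group, and C8 carries no hydrogen. Bonded to C8 by a double bond stands N3, drawn with a positive formal charge, and at the end of the chain stands N5, drawn with a negative formal charge. In `N#C[CH:1]=[CH2:7]`, the alkene carbon C1 bears a cyano group and one hydrogen, and C7 is a methylene end with two hydrogens. A double bond joins C1 and C7.

The step drawn here, read from left to right, is a 1,3-dipolar cycloaddition of a diazo compound to an alkene.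

The diazo compound brings the chain of C8, N3 and N5 to the step, and the alkene brings C1 and C7. Two bonds form: C8-C7 joins the diazo carbon to the methylene end, and N5-C1 joins the terminal nitrogen to the alkene carbon with the cyano group. C8-N3 drops to a single bond, and C7-C1 drops to a single bond. N3-N5 is drawn as a double bond on both sides of the arrow. The ester group and the two cyano groups stand outside the list of bonds that change. At the saddle point the reacting atoms C8, C7, C1, N5 and N3 form a ring of five atoms.

New in `COC(=O)[C@@:8]1(C#N)[CH2:7][C@H:1](C#N)[N:5]=[N:3]1` is a ring of five atoms that holds both new bonds, and the two formal charges are gone. C8 now bears the ester group, a cyano group, N3 and C7, with C7 as the ring methylene between C8 and C1. C1 bears its cyano group, its hydrogen, C7 and N5. C8 and C1 are drawn as stereocentres.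

Counted from the separated molecules; in this class two molecules meet at the saddle point; all at B3LYP-D3(BJ)/def2-SVP, geometries and harmonic frequencies too, as ideal gases at 298.15 K and 1 atm each. A Gibbs free energy of activation adds to the electronic barrier the changes in zero-point energy, thermal enthalpy and, times minus the temperature, entropy. This reaction's barrier: 16.2 kcal/mol in electronic energy, 29.6 kcal/mol in free energy; the correction is +13.4 kcal/mol. By itself the entropy term is +12.9 kcal/mol: two molecules that moved freely are one unit at the saddle point, and that motion is now vibration. Four in five of 641 counted reactions of the class show a correction from +13.4 kcal/mol to +15.5 kcal/mol, median +14.4 kcal/mol; here it lies at the lower end of that range. What to try on a further reaction of the class: add 14.4 kcal/mol, allow a margin of 1.1 kcal/mol; at least four cases in five stayed inside that. Here: 30.6 kcal/mol by the sum, 29.6 kcal/mol by the calculation: 1.0 kcal/mol apart, inside the margin.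

How often such an estimate holds was counted on some computed cases of the class; for further cases it may hold less often.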